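`C[C:1]1(C)[C:3](=O)[O:9][C@@H:5]1C1OCCO1>>C[C:1](C)=[CH:5]C1OCCO1.O=[C:3]=[O:9]`

`C[C:1]1(C)[C:3](=O)[O:9][C@@H:5]1c1ccncc1>>C[C:1](C)=[CH:5]c1ccncc1.O=[C:3]=[O:9]`

The pair shown is made of two reactions of a single class: from left to right as drawn, a loss of carbon dioxide from a beta-lactone ([2+2] cycloreversion to an alkene) each time.

Single change between the two: the group on C5. The 1,3-dioxolan-2-yl member carries there a saturated five-membered ring with two oxygens, bound through the carbon between those oxygens. The 4-pyridyl member carries there a six-membered pyridine ring, bound through the ring carbon across from its nitrogen. Left-hand side of each member: one molecule, built on a four-membered lactone ring. Going round that ring: C1, which bears two methyl groups; C3, the carbonyl carbon; O9; C5, which bears one hydrogen and the varied group. Right-hand side of each member: two molecules, an alkene and carbon dioxide. The bond changes are the same in both members. Gone on the right: C1-C3 and C5-O9. New on the right: C1-C5 rises to a double bond, and O9-C3 rises to a double bond. Carbon dioxide holds C3, O9 and the carbonyl oxygen; the alkene holds C1 and C5. The varied group sits directly on C5, an atom whose bonds change, on both sides: on the left on the ring carbon bonded to O9, on the right on the alkene carbon C5.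

Right-hand side less left-hand side, taken between the separate, relaxed molecules of the two sides: that is either member's reaction energy; lower means further towards the negative; at 1.0 kcal/mol or less apart, two reaction energies are too close to call; the same structures, those optimised in the gas phase, are used in both media; only the medium changes; the reaction energies stay electronic and at B3LYP-D3(BJ)/def2-SVP.

In the gas phase the 1,3-dioxolan-2-yl member shows a reaction energy of -6.7 kcal/mol, the 4-pyridyl member one of -10.9 kcal/mol: the 4-pyridyl member is lower in reaction energy by 4.2 kcal/mol.

In a conductor-like polarizable continuum model of toluene, -6.4 kcal/mol is computed as the reaction energy of the 1,3-dioxolan-2-yl member, -9.6 kcal/mol as that of the 4-pyridyl member: the 4-pyridyl member is lower in reaction energy by 3.2 kcal/mol.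

The difference, the 4-pyridyl member's reaction energy less the 1,3-dioxolan-2-yl member's, is itself a reaction energy: that of a formal exchange, the 4-pyridyl member's reaction run forwards and the 1,3-dioxolan-2-yl member's run backwards.

As the medium changes, the 1,3-dioxolan-2-yl member's reaction energy shifts by +0.3 kcal/mol, the 4-pyridyl member's by +1.3 kcal/mol; that takes the difference from -4.2 kcal/mol to -3.2 kcal/mol: a change of 1.0 kcal/mol.

For 196 pairs from 106 reactions of the class, the median shift of a reaction energy is 1.4 kcal/mol in size, the median change of a difference 0.3 kcal/mol; eight in ten differences change by 0.5 kcal/mol or less; a lower member is named in the gas phase in 140 pairs; in the conductor-like model of toluene that member stays lower in 133, gives way in none, and the call is too close in 7; this pair is part of that count.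

If the pair is a new one of this class, estimate the difference in the conductor-like model of toluene by the one in the gas phase; eight times out of ten the two lie within 0.5 kcal/mol; the lower member stays the lower in 133 of 140 pairs that can be ranked; single reaction energies are shifted at least twice as much, 1.4 kcal/mol against 0.3 kcal/mol in the median; agreement between the two settings is counted; the accuracy of the continuum model is a separate matter.

Carried over unchanged, this pair's difference would be off by 1.0 kcal/mol, outside the 0.5 kcal/mol allowed; in the gas phase as in the conductor-like model of toluene, the lower reaction energy belongs to the 4-pyridyl member.

How often such an estimate holds was counted on some computed cases of the class; for further cases it may hold less often.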